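`N/[N:5]=[CH:7]/[CH2:2][CH:9]=O`

In the reactant, the methylene carbon C2 has a formyl group on one side and, on the other, the carbon C7 of a hydrazone unit. C7 carries one hydrogen and a double bond to N5, and N5 carries an amino group. C9 is the formyl carbon, with one hydrogen and a double bond to its oxygen. The reaction as drawn is `N/[N:5]=[CH:7]/[CH2:2][CH:9]=O>>N[N:5]([CH:9]=O)[CH:7]=[CH2:2]`. What is called its class here: steps of two public data sets, computed anew, whose bonds form, break and change in order between the same elements and in the same pattern as this one's.

The reactant is an open chain of three carbons, C7, C2 and C9, capped at one end by the hydrazone nitrogen N5 and at the other by the aldehyde oxygen. Both molecules are neutral, and no atom carries a formal charge as drawn. Four bonds change, all among N5, C7, C2 and C9: one forms, one breaks and two change their order. The C2-C9 bond breaks, which takes the formyl group off the methylene carbon. The C9-N5 bond forms, which places that formyl group on the nitrogen. The C2-C7 bond rises to a double bond, and the C7-N5 bond drops to a single bond. No bond to hydrogen changes, the amino group stays on N5, and the oxygen stays on C9. New in the product is a formamide nitrogen: N5 now bears the amino group, the formyl group and a vinyl group, whose terminal methylene end is C2. At the saddle point, the reacting atoms N5, C7, C2 and C9 form a ring of four atoms.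

On geometries from B3LYP-D3(BJ)/def2-SVP throughout: electronic energies in the gas phase, with barriers from the minimum at the reactant end of the path. At B3LYP/def2-SVP this step's barrier is 44.8 kcal/mol, at B3LYP-D3(BJ)/def2-SVP 44.3 kcal/mol: a move by -0.5 kcal/mol. Among the 282 steps of its class computed alike the median move is -0.1 kcal/mol; between -0.8 kcal/mol and +0.5 kcal/mol lie eight of ten: this step lies inside that span. A small median move, -0.1 kcal/mol: what counts on a next step of this class computed alike is the allowance, 0.7 kcal/mol around the barrier at B3LYP/def2-SVP with the median added: it held in eight of ten or more of these steps. For this step the sum is 44.7 kcal/mol and the barrier at B3LYP-D3(BJ)/def2-SVP 44.3 kcal/mol: 0.4 kcal/mol apart, within the allowance; without the median added the miss is 0.5 kcal/mol; this step is one of the 282 steps counted.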